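Start from the drawing, methyl member first: `C[C:3]([CH:6]=[CH2:2])=[CH2:7].c1cc(C[CH:9]=[O:1])ccn1>>C[C:3]1=[CH:6][CH2:2][C@@H:9](Cc2ccncc2)[O:1][CH2:7]1`. The varied group sits on C3, an inner carbon of the diene. C3 is bonded directly to the methylene end C7, and the other methylene end, C2, lies two bonds from C3 by way of C6. The partner in all four members is `[O:1]=[CH:9]Cc1ccncc1`, an aldehyde whose carbonyl carbon C9 is tied through one methylene to a pyridine ring.

Two bonds form: C2-C9 and C7-O1. The reacting atoms make a ring of six atoms at the transition state. The drawn product `C[C:3]1=[CH:6][CH2:2][C@@H:9](Cc2ccncc2)[O:1][CH2:7]1` has a six-membered ring with O1 in it. Going there, C3-C6 rises to a double bond, C2-C6 and C3-C7 each drop to a single bond, and C9-O1 drops to a single bond.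

The other three members swap only the group on C3: `[CH2:2]=[CH:6][C:3](=[CH2:7])Cl` with chloro, `[CH2:2]=[CH:6][C:3](=[CH2:7])F` with fluoro, `[CH2:2]=[CH:6][C:3](=[CH2:7])C(F)(F)F` with trifluoromethyl. As drawn they make two pairs. In the chloro and fluoro members a halogen is bonded straight to C3. In the methyl and trifluoromethyl members a carbon is bonded to C3, carrying three hydrogens or three fluorines.

The forecaster pictured positive character developing over C6, C3 and C7 with the varied group in the middle. It reasoned that groups pushing density into the diene would lower the barrier and that groups pulling density out would raise it. It expected the methyl group to give the lowest barrier as a plain donor. It judged that the chloro group would be roughly neutral and would land second. The fluoro group should come somewhat above that because its stronger inductive pull would outweigh what its lone pairs give back. The trifluoromethyl group should give the highest barrier because it would withdraw strongly with nothing donated in return.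

Time for the energies. What follows is electronic energy at ωB97M-V/def2-TZVP on geometries from B3LYP-D3(BJ)/def2-SVP in the gas phase, with each barrier counted from the separated molecules, wherever nothing else is named. The members are compared by their exo transition states, and the endo ones are left out. The blind forecast that the barriers would rise in the order the methyl member, the chloro member, the fluoro member and the trifluoromethyl member does not hold: in rising order of the barrier in electronic energy above the separated molecules at ωB97M-V/def2-TZVP//B3LYP-D3(BJ)/def2-SVP in the gas phase: the trifluoromethyl member, 22.7 kcal/mol; the chloro member, 25.8 kcal/mol, and the methyl member, 25.8 kcal/mol, about the same; the fluoro member, 27.8 kcal/mol. Across the series that comes to a range of 5.1 kcal/mol between the lowest and the highest value of the barrier in electronic energy above the separated molecules at ωB97M-V/def2-TZVP//B3LYP-D3(BJ)/def2-SVP in the gas phase in the series. Alongside it stands a range of 4.5 kcal/mol between the lowest and the highest value of the barrier in electronic energy above the separated molecules at B3LYP-D3(BJ)/def2-SVP in the gas phase in the series.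

Now the reaction energies. In rising order of the reaction energy in electronic energy between the separate, relaxed molecules of the two sides at ωB97M-V/def2-TZVP//B3LYP-D3(BJ)/def2-SVP in the gas phase: the trifluoromethyl member, -31.5 kcal/mol; the methyl member, -29.9 kcal/mol, and the chloro member, -29.7 kcal/mol, about the same; the fluoro member, -27.5 kcal/mol. Does the reaction energy go along with the barrier here?

Among the four members, in every pair that differs in both, the lower barrier in electronic energy above the separated molecules at ωB97M-V/def2-TZVP//B3LYP-D3(BJ)/def2-SVP in the gas phase goes with the lower reaction energy between the separate, relaxed molecules of the two sides.

Next, the distances at the transition state. In rising order of the length of C7-O1 at the transition state: the trifluoromethyl member, 1.99 Å; the chloro member, 2.03 Å, and the fluoro member, 2.05 Å, and the methyl member, 2.06 Å, about the same. For the other forming bond the calculation has a C2-C9 distance of 2.08 Å at the transition state of the trifluoromethyl member and a C2-C9 distance of 2.05 Å at the transition state of the methyl member. Alongside those come a C2-C9 distance of 2.06 Å at the transition state of the chloro member and a C2-C9 distance of 2.03 Å at the transition state of the fluoro member.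

Distances alone leave open how far the bonding has come, so bond orders are the thing to check. The charges are IAO charges and the bond orders are of Wiberg's kind, in the IAO basis, at B3LYP-D3(BJ)/def2-SVP. How far along are the forming bonds? The two forming bonds have made 41% of their change in bond order on average at the transition state of the methyl member, and the two forming bonds have made 42% of their change in bond order on average at the transition state of the chloro member. In the remaining pair, the two forming bonds have made 43% of their change in bond order on average at the transition state of the fluoro member, and the two forming bonds have made 41% of their change in bond order on average at the transition state of the trifluoromethyl member. On position along the path, the transition state is central in all four members.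

Last question for these notes: how evenly do the two forming bonds change? The optimised structures have a synchronicity of 0.86 at the transition state of the methyl member and a synchronicity of 0.86 at the transition state of the fluoro member. Beside them stand a synchronicity of 0.89 at the transition state of the chloro member and a synchronicity of 0.92 at the transition state of the trifluoromethyl member.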